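Student: For the step `C[C@:7]1([CH:3]=O)[CH:8]=[CH:1][CH:9]=[C:4]1c1ccc([N+](=O)[O-])cc1>>C[C:7]1=[C:4](c2ccc([N+](=O)[O-])cc2)[CH:9]=[CH:1][C@@H:8]1[CH:3]=O`, where on its path does the saddle point lie, and does this step go with its class?

Tutor: Start with the bonds that have to be made and broken. One bond forms, C3-C8, and one breaks, C3-C7. As drawn, from left to right, this step is a [1,5]-sigmatropic shift of an acyl group around a cyclopentadiene ring.

The atom that moves is C3, the carbonyl carbon of the aldehyde group. It keeps its hydrogen and its double bond to oxygen on both sides of the reaction, and the acyl group in this step is that aldehyde group.

Take the reactant, `C[C@:7]1([CH:3]=O)[CH:8]=[CH:1][CH:9]=[C:4]1c1ccc([N+](=O)[O-])cc1`. Its ring has five carbons, C7, C8, C1, C9 and C4. C7 is the one saturated ring carbon and the stereocentre of the molecule. It carries a methyl group and the aldehyde group, and it is joined to C8 and C4 within the ring. The ring double bonds are C8-C1 and C9-C4, with the single bond C1-C9 between them.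

Now look at what stands next to the reacting atoms. C8, the carbon that receives C3, carries one hydrogen. C4, the other ring neighbour of C7, carries a phenyl ring with a nitro group in the para position. C1 and C9 each carry one hydrogen.

Then take the product, `C[C:7]1=[C:4](c2ccc([N+](=O)[O-])cc2)[CH:9]=[CH:1][C@@H:8]1[CH:3]=O`. The ring still has five carbons, and C8 is now its saturated carbon and the stereocentre, with its hydrogen and the aldehyde group. C7 keeps its methyl group and is now a doubly bonded ring carbon, joined to C4, which keeps the nitrophenyl group. The methyl group and the nitrophenyl group therefore stand on the two ends of one ring double bond.

The ring bonds change with the move of C3. C7-C4 rises to a double bond, and C1-C9 rises to a double bond. C8-C1 drops to a single bond, and C9-C4 drops to a single bond. The nitro group and the phenyl ring that holds it stand outside the list of bonds that change.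

A bond's progress is the share made of its change in Wiberg bond order from end to end of the path; the energies, electronic, in the gas phase, at B3LYP-D3(BJ)/def2-SVP, count from the minimum at the reactant end of the path. 15.3 kcal/mol up to the saddle point, +1.5 kcal/mol from end to end of the path. The saddle point has C3-C8 at 1.85 Å (bond order 0.47) and C3-C7 at 1.87 Å (bond order 0.44). 51%: so far, on the mean, the two forming and breaking bonds have come at the saddle point; over 97 steps of the class, computed alike, the median is 50%, and the middle eight tenths run from 48% to 52%: this step lies at the upper edge of that span, within a point of its end. Halved at the median of their reaction energies, -1.7 kcal/mol, these steps show a median of 49% at the saddle points of the half with the lower reaction energies and of 50% in the other half: within a point of each other: in this class the two halves do not part; this step is of the half with the higher reaction energies. Beside two other classes computed alike, from the most downhill on, each with its median reaction energy and the median of how far the bonds have come at its saddle points: a 1,3-dipolar cycloaddition of a nitrone to an alkyne, 228 steps: -43.2 kcal/mol, 31%; a ring closure of an alpha-diazoimine to a 1,2,3-triazole, 69 steps: -21.5 kcal/mol, 20%; this step's class, 97 steps: -1.7 kcal/mol, 50%. Eight of ten or more of the steps of this step's class keep within 2 points of its median; allow for as much on a next step of the class.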